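`O=[N+]([O-])c1ccc([C:9](/[CH:6]=[CH:2]\[CH3:1])=[O:3])cc1>>O=[N+]([O-])c1ccc(/[C:9](=[CH:6]/[CH:2]=[CH2:1])[OH:3])cc1`

`FC(F)(F)c1cccc([C:9](/[CH:6]=[CH:2]\[CH3:1])=[O:3])c1>>FC(F)(F)c1cccc(/[C:9](=[CH:6]/[CH:2]=[CH2:1])[OH:3])c1`

The two reactions shown share their class: either one, taken from left to right as drawn, is a [1,5] sigmatropic shift of hydrogen from a methyl group, cis to the carbonyl group, to the oxygen of an enone or enal, giving a dienol.

Both reactions use the same named atoms in the same chain, from the methyl carbon C1 through C2, C6 and C9 to the carbonyl oxygen O3. On the left-hand side of each stands an aryl ketone. C9 carries O3 as its carbonyl oxygen, C6 and C2 are joined by the double bond of the enone, and C1 is the methyl group on C2, with H1 as one of its three hydrogens. On the right-hand side of each stands the dienol, with a hydroxyl group on C9 and a methylene end at C1.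

The right-hand side has the H1-O3 bond, which the left-hand side lacks, and the H1-C1 bond is gone. Along the chain, C1-C2 rises to a double bond and C6-C9 rises to a double bond, while C2-C6 drops to a single bond and C9-O3 drops to a single bond.

The one group that is changed is the aryl group on C9, so on both sides it sits directly on an atom whose bonds change. In the 4-nitrophenyl member, the nitro group stands further off, on the ring carbon opposite the one bonded to C9. In the 3-(trifluoromethyl)phenyl member, the trifluoromethyl group also stands further off, with one ring carbon between it and the ring carbon bonded to C9.

Right-hand side less left-hand side, taken between the reactant and the product, each at its lowest located minimum: that is either member's reaction energy; the four reaction energies are electronic energies, computed for the gas phase; two reaction energies within 1.0 kcal/mol of each other are too close to call; otherwise the more negative one is named as the lower; reactants and products keep the structures optimised at B3LYP-D3(BJ)/def2-SVP, at whichever level their energy is computed.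

Taken at B3LYP-D3(BJ)/def2-SVP, the reaction energy is 8.4 kcal/mol in the 4-nitrophenyl member's case and 9.5 kcal/mol in the 3-(trifluoromethyl)phenyl member's; the 4-nitrophenyl member's reaction energy is the lower of the two, by 1.1 kcal/mol.

At ωB97M-V/def2-TZVP the 4-nitrophenyl member shows a reaction energy of 8.9 kcal/mol, the 3-(trifluoromethyl)phenyl member one of 9.6 kcal/mol: too close to call, the difference being 0.7 kcal/mol.

The 3-(trifluoromethyl)phenyl member's reaction energy less the 4-nitrophenyl member's equals the energy of an exchange on paper, in which the 3-(trifluoromethyl)phenyl member's reaction runs forwards and the 4-nitrophenyl member's backwards.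

The step from B3LYP-D3(BJ)/def2-SVP to ωB97M-V/def2-TZVP changes the reaction energy of the 4-nitrophenyl member by +0.5 kcal/mol and that of the 3-(trifluoromethyl)phenyl member by +0.1 kcal/mol; with its sign, the difference is +1.1 kcal/mol before and +0.7 kcal/mol after the change, 0.4 kcal/mol apart.

Within the class (148 counted pairs from 120 reactions), by size, reaction energies shift by 0.8 kcal/mol in the median and differences change by 0.6 kcal/mol; eight in ten differences change by no more than 1.2 kcal/mol; for the 89 pairs that can be ranked at B3LYP-D3(BJ)/def2-SVP, the ranking at ωB97M-V/def2-TZVP is the same in 65, reversed in 1 and too close to call in 23; this pair is one of the pairs counted for the class.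

If a further pair from the class is to be judged, take the difference as it stands at B3LYP-D3(BJ)/def2-SVP and use that value at ωB97M-V/def2-TZVP: eight pairs out of ten stay within 1.2 kcal/mol; the ranking is kept in 65 of 89 ranked pairs; one reaction energy alone shifts by 0.8 kcal/mol in the median, more than the 0.6 kcal/mol of a difference but short of double; agreement between the two settings is counted; the accuracy of either level is a separate matter.

In this pair the difference changes by 0.4 kcal/mol, within the rule's 1.2 kcal/mol; and a ranking is possible at B3LYP-D3(BJ)/def2-SVP (the 4-nitrophenyl member lower) but not at ωB97M-V/def2-TZVP.

How often such an estimate holds was counted on some computed cases of the class; for further cases it may hold less often.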